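`CC(C)[C:2]#[N+:9][N-:3][C:4](C(F)(F)F)=[CH2:7]`

An isopropyl group sits on C2, and a trifluoromethyl group sits on C4, which also carries the methylene end C7. Two nitrogens link these carbons: N9 stands next to C2 and bears a formal positive charge, while N3 stands next to C4 and bears a formal negative charge. The step as drawn is `CC(C)[C:2]#[N+:9][N-:3][C:4](C(F)(F)F)=[CH2:7]>>CC(C)[C:2]1=[N:9][N:3]=[C:4](C(F)(F)F)[CH2:7]1`. The step drawn here, read from left to right, is a 1,5-electrocyclisation of an N-vinyl nitrile imine.

Reading across the two sides, C2-C7 is the new bond, and it closes the chain on itself. The product is a five-membered ring. C4-C7 drops to a single bond, and N3-C4 rises to a double bond. C2-N9 is drawn triple on the left and double on the right, and both formal charges are gone from the drawing of the product. How high is the saddle point on the way to this ring? What energy separates the two ends of the step? And how far do these numbers differ from one level to the next?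

The saddle point and the minima on both sides were optimised at B3LYP-D3(BJ)/def2-SVP in the gas phase, and each further level is a single point on those geometries. Unless something else is named, barriers are counted from the reactant at its lowest located minimum and given in electronic energy, in the gas phase, at B3LYP-D3(BJ)/def2-SVP. The calculation finds a 19.7 kcal/mol barrier at B3LYP-D3(BJ)/def2-SVP in the gas phase, in electronic energy, above the reactant at its lowest located minimum. The first single point gives a 20.6 kcal/mol barrier at B3LYP/def2-SVP//B3LYP-D3(BJ)/def2-SVP in the gas phase, in electronic energy, above the reactant at its lowest located minimum. A second yields a 19.2 kcal/mol barrier at B3LYP/6-31G(d)//B3LYP-D3(BJ)/def2-SVP in the gas phase, in electronic energy, above the reactant at its lowest located minimum. Next in the series comes an 18.3 kcal/mol barrier at M06-2X/6-311+G(d,p)//B3LYP-D3(BJ)/def2-SVP in the gas phase, in electronic energy, above the reactant at its lowest located minimum. The fifth entry is an 18.3 kcal/mol barrier at ωB97X-D/def2-SVP//B3LYP-D3(BJ)/def2-SVP in the gas phase, in electronic energy, above the reactant at its lowest located minimum. The series closes with a 16.3 kcal/mol barrier at ωB97X-D/6-311+G(d,p)//B3LYP-D3(BJ)/def2-SVP in the gas phase, in electronic energy, above the reactant at its lowest located minimum.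

Now the other end of the step, the closed ring. The optimised structures themselves give a -35.3 kcal/mol reaction energy at B3LYP-D3(BJ)/def2-SVP in the gas phase, in electronic energy, between the reactant and the product, each at its lowest located minimum. The first single point gives a -34.5 kcal/mol reaction energy at B3LYP/def2-SVP//B3LYP-D3(BJ)/def2-SVP in the gas phase, in electronic energy, between the reactant and the product, each at its lowest located minimum, and the second gives a -38.4 kcal/mol reaction energy at B3LYP/6-31G(d)//B3LYP-D3(BJ)/def2-SVP in the gas phase, in electronic energy, between the reactant and the product, each at its lowest located minimum. The third comes to a -42.9 kcal/mol reaction energy at M06-2X/6-311+G(d,p)//B3LYP-D3(BJ)/def2-SVP in the gas phase, in electronic energy, between the reactant and the product, each at its lowest located minimum. The remaining two are a -44.0 kcal/mol reaction energy at ωB97X-D/def2-SVP//B3LYP-D3(BJ)/def2-SVP in the gas phase, in electronic energy, between the reactant and the product, each at its lowest located minimum and a -46.3 kcal/mol reaction energy at ωB97X-D/6-311+G(d,p)//B3LYP-D3(BJ)/def2-SVP in the gas phase, in electronic energy, between the reactant and the product, each at its lowest located minimum.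

What separates each barrier from the one at the level of the geometry? Taking the levels in the sequence used above, at B3LYP-D3(BJ)/def2-SVP, in electronic energy, the D3(BJ) dispersion term moves the barrier, counted from the reactant at its lowest located minimum, by 0.9 kcal/mol: the two values count as about the same. Then, in electronic energy in the gas phase, the change from B3LYP-D3(BJ)/def2-SVP to B3LYP/6-31G(d)//B3LYP-D3(BJ)/def2-SVP moves the barrier, counted from the reactant at its lowest located minimum, by 0.5 kcal/mol: the two values count as about the same. Next, in electronic energy in the gas phase, the change from B3LYP-D3(BJ)/def2-SVP to M06-2X/6-311+G(d,p)//B3LYP-D3(BJ)/def2-SVP lowers the barrier, counted from the reactant at its lowest located minimum, by 1.4 kcal/mol. For the fourth comparison, in electronic energy in the gas phase, the change from B3LYP-D3(BJ)/def2-SVP to ωB97X-D/def2-SVP//B3LYP-D3(BJ)/def2-SVP lowers the barrier, counted from the reactant at its lowest located minimum, by 1.4 kcal/mol. Finally, in electronic energy in the gas phase, the change from B3LYP-D3(BJ)/def2-SVP to ωB97X-D/6-311+G(d,p)//B3LYP-D3(BJ)/def2-SVP lowers the barrier, counted from the reactant at its lowest located minimum, by 3.4 kcal/mol.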